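For the step `CN1[CH2:9][CH:3]=[C:4](c2ccoc2)[CH2:7]1>>Cn1[cH:9][cH:3][c:4](-c2ccoc2)[cH:7]1.[H][H]`, how high is the barrier at each of several levels of theory?

The reactant has a five-membered ring with one nitrogen atom, and that nitrogen carries a methyl group. Its two neighbours in the ring are C9 and C7, both methylene carbons: C9 carries H9 and C7 carries H7. Next to C9 stands C3, which bears one hydrogen. Next to C7 stands C4, which bears a furan ring. C3 and C4 are joined by the one double bond of the ring. As drawn, from left to right, this step is a loss of dihydrogen from a five-membered ring (a 1,4-elimination across the ring). Reading across the arrow, H9-C9 breaks, C7-H7 breaks and H9-H7 forms. Within the ring, C9-C3 rises to a double bond, C4-C7 rises to a double bond and C3-C4 drops to a single bond. The methyl group and the furan ring stay in place on both sides.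

The saddle point and the minima on both sides were optimised at B3LYP-D3(BJ)/def2-SVP, and every other level is a single point on those geometries. What barrier does the geometry's own level give? What do the other levels give on the same structures? Which way, and by how much, does each differ from the geometry's own level?

Barriers are counted from the reactant at its lowest located minimum; unless something else is named they are given in electronic energy, in the gas phase, at B3LYP-D3(BJ)/def2-SVP. The calculation assigns the step a barrier in electronic energy above the reactant at its lowest located minimum at B3LYP-D3(BJ)/def2-SVP in the gas phase that comes to 47.1 kcal/mol. Leaving the dispersion term out yields a barrier in electronic energy above the reactant at its lowest located minimum at B3LYP/def2-SVP//B3LYP-D3(BJ)/def2-SVP in the gas phase that comes to 48.6 kcal/mol. A change of basis set brings a barrier in electronic energy above the reactant at its lowest located minimum at B3LYP-D3(BJ)/def2-TZVP//B3LYP-D3(BJ)/def2-SVP in the gas phase that comes to 48.1 kcal/mol. Staying with that basis set, the next level brings a barrier in electronic energy above the reactant at its lowest located minimum at M06-2X/def2-TZVP//B3LYP-D3(BJ)/def2-SVP in the gas phase that comes to 50.4 kcal/mol. The remaining level comes out with a barrier in electronic energy above the reactant at its lowest located minimum at ωB97M-V/def2-TZVP//B3LYP-D3(BJ)/def2-SVP in the gas phase that comes to 49.4 kcal/mol.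

Now the reaction energies, in the same order of levels. The step as drawn carries a reaction energy of 5.9 kcal/mol in electronic energy between the separate, relaxed molecules of the two sides at B3LYP-D3(BJ)/def2-SVP in the gas phase. Leaving the dispersion term out yields a reaction energy of 4.0 kcal/mol in electronic energy between the separate, relaxed molecules of the two sides at B3LYP/def2-SVP//B3LYP-D3(BJ)/def2-SVP in the gas phase. The change of basis set brings a reaction energy of 4.9 kcal/mol in electronic energy between the separate, relaxed molecules of the two sides at B3LYP-D3(BJ)/def2-TZVP//B3LYP-D3(BJ)/def2-SVP in the gas phase. The next level brings a reaction energy of 5.7 kcal/mol in electronic energy between the separate, relaxed molecules of the two sides at M06-2X/def2-TZVP//B3LYP-D3(BJ)/def2-SVP in the gas phase. The remaining level comes out with a reaction energy of 7.7 kcal/mol in electronic energy between the separate, relaxed molecules of the two sides at ωB97M-V/def2-TZVP//B3LYP-D3(BJ)/def2-SVP in the gas phase.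

What remains is the distance of each level from the geometry's own, and the dispersion term comes up for that question at the start. At B3LYP-D3(BJ)/def2-SVP, in electronic energy, the D3(BJ) dispersion term lowers the barrier, counted from the reactant at its lowest located minimum, by 1.5 kcal/mol. Two further levels have a shift of their own to state. Going from B3LYP-D3(BJ)/def2-SVP to M06-2X/def2-TZVP//B3LYP-D3(BJ)/def2-SVP, in electronic energy in the gas phase, raises the barrier, counted from the reactant at its lowest located minimum, by 3.4 kcal/mol. Then, for the remaining level, going from B3LYP-D3(BJ)/def2-SVP to ωB97M-V/def2-TZVP//B3LYP-D3(BJ)/def2-SVP, in electronic energy in the gas phase, raises the barrier, counted from the reactant at its lowest located minimum, by 2.4 kcal/mol.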